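`C/[N:1]=[C:3](\C(F)(F)F)[O:8][c:9]1cccc(F)c1`

What sits on the reacting atoms? N1 carries a methyl group and is double-bonded to C3. C3 carries a trifluoromethyl group and O8. O8 joins C3 to C9, a carbon of a benzene ring that has a fluorine meta to C9. The step as drawn is `C/[N:1]=[C:3](\C(F)(F)F)[O:8][c:9]1cccc(F)c1>>C[N:1]([C:3](C(F)(F)F)=[O:8])[c:9]1cccc(F)c1`. The step drawn here, read from left to right, is a Chapman rearrangement.

Which bonds change? The ring moves from oxygen to nitrogen: C9-N1 forms and C9-O8 breaks. At C3, C3-N1 drops to a single bond and O8-C3 rises to a double bond.

What might the path look like? The forecaster reasoned that the lone pair on N1 should attack C9 while O8 stayed attached. It reasoned that this attack would resemble a nucleophilic aromatic substitution. C9-N1 should then run ahead of C9-O8. The path would then pass through an addition-like phase and a departure-like phase in turn. The forecaster argued that the geometry of the attack and the disturbed ring would set the barrier.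

Where might the transition state lie? The forecaster reasoned that the downhill drive of the step should pull it toward the reactant side. It reasoned that the cost of the attack should push it the other way. The transition state should then sit midway between the two ends.

Now to the calculation. The level is B3LYP-D3(BJ)/def2-SVP in the gas phase, the energies are given in electronic energy and a barrier is counted from the minimum at the reactant end of the path, unless something else is named. Charges are IAO charges and bond orders are Wiberg bond orders in the IAO basis.

What do C9-N1 and C9-O8 look like on the climb? 24% into the stretch of the path in which the bonds change, the electronic energy at B3LYP-D3(BJ)/def2-SVP in the gas phase stands at 34.0 kcal/mol above the minimum at the reactant end of the path; C9-N1 is 2.08 Å long (bond order 0.19), C9-O8 is 1.58 Å long (0.79).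

Where on this stretch does the transition state lie? The transition state lies at 44% of the stretch of the path in which the bonds change. The blind forecast that the transition state would be central holds: judged by how far the bond changes have come at the transition state, 47% on average (under 40% early, over 60% late), the transition state is central; the per cent of the stretch says where it lies on the way, which is another measure.

How high is the transition state? The climb comes out as a barrier of 44.3 kcal/mol at ωB97M-V/def2-TZVP//B3LYP-D3(BJ)/def2-SVP in the gas phase, in electronic energy, above the minimum at the reactant end of the path. Beside it stands a barrier of 43.2 kcal/mol at B3LYP-D3(BJ)/def2-SVP in the gas phase, in electronic energy, above the minimum at the reactant end of the path. The blind forecast of 38.0 kcal/mol for the barrier in electronic energy above the minimum at the reactant end of the path at B3LYP-D3(BJ)/def2-SVP in the gas phase turned out 5.2 kcal/mol too low.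

Do C9-N1 and C9-O8 change together or one after the other? C9-O8 and C9-N1 are about equally far along at the transition state. C9-N1 is half changed at 47% of the stretch of the path in which the bonds change, and C9-O8 is half changed at 46% of that stretch. As for the sequence, the blind forecast that C9-N1 would change before C9-O8 along the path stays open: the calculation does not settle it. The forecast that the path would run in two stages does not hold: the path has a single stage.

What do C9-N1 and C9-O8 look like on the descent? 96% into the stretch of the path in which the bonds change, the electronic energy at B3LYP-D3(BJ)/def2-SVP in the gas phase stands at 2.3 kcal/mol above the minimum at the reactant end of the path; C9-N1 is 1.51 Å long (bond order 0.94), C9-O8 is 2.28 Å long (0.03).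

The point at 96% of that stretch is not the path's end: its energy stands 22.0 kcal/mol above the minimum at the product end of the path. The calculation finds a -19.7 kcal/mol reaction energy at B3LYP-D3(BJ)/def2-SVP in the gas phase, in electronic energy, between the minima at the two ends of the path.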